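A student asks: in `C[CH:9]=[C:6](O)O.C/[N:7]=[CH:2]\C>>C[N:7]1[C:6](O)(O)[CH:9](C)[CH:2]1C`, C2-C9 and N7-C6 have to be made while C6-C9 and C2-N7 each give up a double bond, so what does that step look like, and how far apart do two kinds of calculation put its barrier?

This step is classed by the bonds that change in it: a carbon-carbon bond forms, a carbon-nitrogen bond forms, a carbon-carbon double bond becomes a single bond and a carbon-nitrogen double bond becomes a single bond; the other members are steps that start from two molecules, taken from a public data set and computed anew, that share this pattern. In the steps of one class the same bonds change and the same ones share an atom; the members have at most 10 non-hydrogen atoms.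

Take the two molecules one at a time. One of them, `C[CH:9]=[C:6](O)O`, is an alkene with both hydroxyl groups on the same carbon: C6 carries those two groups and is double-bonded to C9, and C9 carries a methyl group and a hydrogen. The other, `C/[N:7]=[CH:2]\C`, is an imine: C2 carries a methyl group and a hydrogen and is double-bonded to N7, and N7 carries a methyl group. The new bonds pair the ends of the two double bonds crosswise: C9 joins C2, and C6 joins N7. C6-C9 drops to a single bond, and C2-N7 drops to a single bond. At the saddle point the reacting atoms form a ring of four atoms. The product, `C[N:7]1[C:6](O)(O)[CH:9](C)[CH:2]1C`, holds a new four-membered ring, an azetidine: C6 now bears its two hydroxyl groups beside the ring nitrogen N7, and N7, with its methyl group, has three single bonds to carbon.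

Counted from the separated molecules: electronic energies, gas phase, geometries from B3LYP-D3(BJ)/def2-SVP throughout. From B3LYP-D3(BJ)/def2-SVP to ωB97M-V/def2-TZVP this step's barrier goes from 42.6 kcal/mol to 45.5 kcal/mol: by +2.9 kcal/mol. That move has a median of +2.7 kcal/mol in its class (85 steps computed alike) and runs from +1.2 kcal/mol to +4.6 kcal/mol in eight of ten: this step lies inside that span. A next step of this class computed alike: its barrier at B3LYP-D3(BJ)/def2-SVP plus the class's median, give or take 1.9 kcal/mol, is what to expect at ωB97M-V/def2-TZVP: it held in eight of ten or more of these steps. Left as it stands, this step's 42.6 kcal/mol at B3LYP-D3(BJ)/def2-SVP lies 2.9 kcal/mol from its barrier at ωB97M-V/def2-TZVP; once the median is added the distance is 0.2 kcal/mol (the sum: 45.3 kcal/mol): within the allowance. This step is itself among the 85 steps counted.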